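`C[Si](C)(C)OC[C@:7]1(F)[N:4]=[N:8]1`

What changes in this molecule when it reacts, and how high is the barrier for that change?

Start with the reacting carbon, C7. It carries a fluorine atom and a methylene group, and that methylene group is tied through an oxygen atom to a trimethylsilyl group. The other two bonds of C7 go to N4 and N8, which complete a three-membered ring, are joined to each other by a double bond and carry nothing else. Here is the step as drawn: `C[Si](C)(C)OC[C@:7]1(F)[N:4]=[N:8]1>>C[Si](C)(C)OC[C:7]F.[N:4]#[N:8]`.

The step drawn here, read from left to right, is a loss of dinitrogen from a diazirine to a carbene.

Two bonds break, C7-N4 and C7-N8, and with them the ring is gone. N4-N8, a double bond in the ring, is drawn as a triple bond in the free dinitrogen molecule. What is new in the carbene lies at C7: this carbon now has two bonds, one to the fluorine atom and one to the methylene group.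

Counted from the reactant at its lowest located minimum: electronic energies, gas phase, geometries from B3LYP-D3(BJ)/def2-SVP throughout. Between B3LYP-D3(BJ)/def2-SVP and B3LYP-D3(BJ)/def2-TZVP this step's barrier moves by -4.2 kcal/mol: from 34.2 kcal/mol to 30.0 kcal/mol. For that change the class's median is -4.3 kcal/mol over 57 steps computed alike; eight of ten lie between -5.3 kcal/mol and -3.3 kcal/mol; this step lies inside that span. For a next step of this class computed alike, add the class's median to its barrier at B3LYP-D3(BJ)/def2-SVP and allow 1.0 kcal/mol either way for the barrier at B3LYP-D3(BJ)/def2-TZVP: in the class itself that held for eight of ten or more of the steps. Left as it stands, this step's 34.2 kcal/mol at B3LYP-D3(BJ)/def2-SVP lies 4.2 kcal/mol from its barrier at B3LYP-D3(BJ)/def2-TZVP; once the median is added the distance is 0.1 kcal/mol (the sum: 29.9 kcal/mol): within the allowance. This step is not among the 57 steps counted.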